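What do the drawn structures show before any energy is known? In `[BH3-:4][NH3+:2]` the boron B4 bears a formal negative charge and the hydrogen H4, and the nitrogen N2 next to it bears a formal positive charge and the hydrogen H2. In `C1CC1[CH:8]=[O:1]` the carbonyl carbon C8 bears one hydrogen and a three-membered carbon ring, and it is doubly bonded to O1. The products are `[BH2:4][NH2:2]` and `[OH:1][CH2:8]C1CC1`. Reading one side against the other, B4-H4 breaks and H4-C8 forms, while H2-N2 breaks and H2-O1 forms.

How high would one place the climb from the structures alone? The forecaster reasoned that the two hydrogens carry opposite polarity and that no separation of charge would have to be paid for. It reasoned that two strong bonds would have to stretch at once and that the donor would have to reorganise toward a planar product. The forecaster thought that the ring on C8 should feed electron density to the carbonyl group and should raise the barrier somewhat. For the reaction energy, the forecaster expected a release from turning the carbonyl group into an alcohol, but it expected that the conversion of the donor would take back a part of that.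

A barrier needs a convention before it can be quoted: unless something else is named, an energy here is an electronic energy at ωB97M-V/def2-TZVP on geometries from B3LYP-D3(BJ)/def2-SVP in the gas phase, and a barrier is counted from the separated molecules. For this saddle point the calculation gives a 7.4 kcal/mol barrier in electronic energy above the separated molecules at ωB97M-V/def2-TZVP//B3LYP-D3(BJ)/def2-SVP in the gas phase. On that height, the blind forecast of 22.0 kcal/mol for the barrier in electronic energy above the separated molecules at ωB97M-V/def2-TZVP//B3LYP-D3(BJ)/def2-SVP in the gas phase was 14.6 kcal/mol too high. Across the whole step comes a reaction energy in electronic energy between the separate, relaxed molecules of the two sides at ωB97M-V/def2-TZVP//B3LYP-D3(BJ)/def2-SVP in the gas phase that comes to -21.0 kcal/mol. The blind forecast of -10.0 kcal/mol for the reaction energy in electronic energy between the separate, relaxed molecules of the two sides at ωB97M-V/def2-TZVP//B3LYP-D3(BJ)/def2-SVP in the gas phase was 11.0 kcal/mol too high.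

From where else can the count begin? The two partners form a complex, and from that starting point the same saddle point stands as an 18.1 kcal/mol barrier in electronic energy above the complex of the two partners at ωB97M-V/def2-TZVP//B3LYP-D3(BJ)/def2-SVP in the gas phase. How far apart do the two zeros lie at the level of the geometry itself? There, counted from the complex of the two partners the barrier in electronic energy at B3LYP-D3(BJ)/def2-SVP in the gas phase is 13.5 kcal/mol higher than counted from the separated molecules. Keep basis-set superposition in mind: with a double-zeta basis, partners that sit close use each other's basis functions, so the complex and the saddle point both come out a few kcal/mol too low relative to the separated molecules.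

What does the choice of level do to the same structures? Set side by side, keeping the structures of the saddle point and of the minima on both sides as B3LYP-D3(BJ)/def2-SVP gave them, the barrier in electronic energy above the separated molecules in the gas phase is 2.3 kcal/mol at B3LYP-D3(BJ)/def2-SVP, 5.2 kcal/mol at B3LYP-D3(BJ)/6-31G(d), 4.9 kcal/mol at B3LYP-D3(BJ)/def2-TZVP, 6.4 kcal/mol at ωB97X-D/def2-TZVP and 7.4 kcal/mol at ωB97M-V/def2-TZVP.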